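`C[Si](C)(C)[C:2]1=[CH:4][CH2:8][O:9][C:6](=O)[CH2:7]1`

Two single bonds of the ring have to break, C7-C6 and C8-O9. No pair of atoms gains a new connection: the other four changing bonds already exist in the reactant and change their order. C7-C2 rises to a double bond, C4-C8 rises to a double bond, O9-C6 rises to a double bond, and C2-C4 drops to a single bond. As drawn, from left to right, this step is a retro-hetero-Diels-Alder loss of carbon dioxide from a 3,6-dihydro-2-pyranone to a diene.

The reactant `C[Si](C)(C)[C:2]1=[CH:4][CH2:8][O:9][C:6](=O)[CH2:7]1` holds a six-membered ring. Read round from the carbon that bears the trimethylsilyl group, its atoms are C2, C4, C8, O9, C6 and C7. C2 and C4 share the ring's carbon-carbon double bond, C8 and C7 are methylene carbons, O9 is the ring oxygen, and C6 is the carbonyl carbon of the ester group, bound to O9, to C7 and to a second oxygen outside the ring. Each breaking bond joins a methylene carbon to the ester group: C7 to its carbon C6, C8 to its oxygen O9. Cutting both frees C6 with its two oxygens as `O=[C:6]=[O:9]`, in which O9 is doubly bound to C6. The four carbons C7, C2, C4 and C8 stay linked in that order and make up the diene `[CH2:8]=[CH:4][C:2](=[CH2:7])[Si](C)(C)C`, with the trimethylsilyl group still on C2. The double bond of the ring thus gives way to a pair of double bonds, C7-C2 and C4-C8, with C2-C4 between them.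

Three things stay open. How high is the climb from the ring to the saddle point? Where along the stretch of bond change does the transition state lie? And do C7-C6 and C8-O9 give way together, or one after the other?

Two conventions apply to what comes next. The level is B3LYP-D3(BJ)/def2-SVP in the gas phase and the energies are given in electronic energy, unless something else is named; a barrier is counted from the minimum at the reactant end of the path. Bond orders are Wiberg bond orders in the IAO basis and charges are IAO charges.

The two distances to watch along the way are those of C7-C6 and C8-O9. At 25% of the stretch of the path in which the bonds change the electronic energy at B3LYP-D3(BJ)/def2-SVP in the gas phase is 29.1 kcal/mol above the minimum at the reactant end of the path, with C7-C6 at 1.56 Å (bond order 0.89), C8-O9 at 1.92 Å (0.65).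

The next thing to locate is the saddle point itself. The path has a single stage. The transition state comes at 52% of the stretch of the path in which the bonds change. Judged by how far the bond changes have come, the transition state is central. The climb to that saddle point is a barrier in electronic energy above the minimum at the reactant end of the path at B3LYP-D3(BJ)/def2-SVP in the gas phase that comes to 39.2 kcal/mol. Beside it stands a barrier in electronic energy above the minimum at the reactant end of the path at ωB97M-V/def2-TZVP//B3LYP-D3(BJ)/def2-SVP in the gas phase that comes to 45.3 kcal/mol.

The sequence of the two ruptures remains. As for the two ring bonds, C8-O9 reaches half of its change at 39% of the stretch of the path in which the bonds change, and C7-C6 reaches half of its change at 61% of that stretch. Along the path C7-C6 lags behind C8-O9.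

On the far side of the transition state, the same two distances remain the ones to look at. At 98% of the stretch of the path in which the bonds change the electronic energy at B3LYP-D3(BJ)/def2-SVP in the gas phase is 18.6 kcal/mol above the minimum at the reactant end of the path, with C7-C6 at 2.34 Å (bond order 0.09), C8-O9 at 2.52 Å (0.02). At 98% of that stretch the path is not yet at its end: the energy there lies 18.2 kcal/mol above the minimum at the product end of the path. For the whole step the calculation gives a 0.4 kcal/mol reaction energy in electronic energy between the minima at the two ends of the path at B3LYP-D3(BJ)/def2-SVP in the gas phase.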